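The forecaster reasoned that one chain would carry both reacting partners. Let us put the step on the board: `Br/[CH:7]=[CH:9]/[CH:8]=[CH:6]/COC[CH:3]=[CH2:2]>>Br[C@@H:7]1[CH2:2][C@@H:3]2COC[C@@H:6]2[CH:8]=[CH:9]1`. The step drawn here, read from left to right, is an intramolecular Diels-Alder reaction.

We read the drawing slowly. The chain has bromine on C7, then the four carbons C7, C9, C8 and C6 with their two double bonds. C6 bears the tether: a methylene, the ether oxygen and a second methylene, reaching C3. C3 carries the double bond to the terminal methylene C2. Two bonds form, C6-C3 and C7-C2. In the drawing, C3-C2, C6-C8 and C9-C7 each drop to a single bond, and C8-C9 rises to a double bond. The product has a five-membered ring holding the oxygen, fused to a six-membered ring of carbons that holds the bromine.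

Now the forecaster's path from these structures. The forecaster thought the bromine a weak perturbation and the vinyl end unactivated. It concluded that neither partner would be strongly polarised. The forecaster expected a neutral pericyclic process. It argued that the tether would remove the translational entropy cost, and that freezing the flexible tether would still cost free energy. The forecaster concluded with one figure for the free-energy barrier.

The two new bonds were a separate question. The forecaster expected them to be unequally advanced. It reasoned that the short tether would hold C6 close to C3, so C6-C3 should be the shorter of the two. It thought that C7-C2 would join the remote, loosely constrained pair and should be the longer one. The forecaster pictured a partly flattened diene and both distances away from product lengths, and it concluded that the transition state would be central.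

Let us now turn to the calculation and take the height of the climb. Unless something else is named, barriers are counted from the reactant at its lowest located minimum and given in free energy (harmonic, 1 atm), in the gas phase, at ωB97M-V/def2-TZVP//B3LYP-D3(BJ)/def2-SVP. The calculation gives a 29.3 kcal/mol barrier in free energy (harmonic, 1 atm) above the reactant at its lowest located minimum at ωB97M-V/def2-TZVP//B3LYP-D3(BJ)/def2-SVP in the gas phase. The blind forecast of 27.0 kcal/mol for the barrier in free energy (harmonic, 1 atm) above the reactant at its lowest located minimum at ωB97M-V/def2-TZVP//B3LYP-D3(BJ)/def2-SVP in the gas phase lies 2.3 kcal/mol under the calculated value. For the step as a whole we write down a reaction energy of -32.8 kcal/mol in free energy (harmonic, 1 atm) between the reactant and the product, each at its lowest located minimum at ωB97M-V/def2-TZVP//B3LYP-D3(BJ)/def2-SVP in the gas phase.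

Next we go to the saddle point itself, which has a single imaginary frequency of 497i cm-1. We begin with the bond inside the five-membered ring. The optimised structure has C6-C3 at 2.27 Å at the transition state. The forecast of 2.15 Å for C6-C3 is 0.12 Å shorter than the calculated value and counts as a hit. Then we turn to the bond at the bromine-bearing carbon, with C7-C2 at 2.22 Å. The forecast of 2.40 Å for C7-C2 is 0.18 Å longer than the calculated value. C7-C2 at the transition state, 2.22 Å, is shorter than C6-C3, 2.27 Å. To give those distances a scale, we set beside them C6-C3 at 1.54 Å at the product end of the path and C7-C2 at 1.52 Å.

Lengths are one ruler, and we want a second one. Bond orders are Wiberg bond orders in the IAO basis and charges are IAO charges, at B3LYP-D3(BJ)/def2-SVP. At the saddle point we read C6-C3 with a bond order of 0.32 at the transition state and C7-C2 with a bond order of 0.37. The other four bonds on our list stand beside them: C8-C9 with a bond order of 1.38, C6-C8 with a bond order of 1.49 and C9-C7 with a bond order of 1.47, and then C3-C2 with a bond order of 1.53.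

Let us write the progress of each new bond on the board. C6-C3 has covered 32% of the way to its product bond order, and C7-C2 has covered 36% of the way to its product bond order. On average the two forming bonds stand at 34% of their change in bond order. How do the two new bonds stand to each other? We note a synchronicity of 0.94 at the transition state, and C7-C2 and C6-C3 are about equally far along at the transition state. Along the path the bonds change in one stage.

Where, then, does the saddle point sit on the path? The blind forecast that the transition state would be central does not hold: the transition state is early.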